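Which bonds have to be made and broken in `C[C:3]1=[N:7][C:9](C)=[C:2](C)C1>>C[C:3]12C[C:2]1(C)[C:9](C)=[N:7]2`? The bonds that change in this step: a carbon-carbon bond forms, a carbon-nitrogen single bond becomes a double bond, a carbon-carbon double bond becomes a single bond and a carbon-nitrogen double bond becomes a single bond; the members of its class, steps that start from one molecule, drawn from a public data set and recomputed here, share this pattern. In the steps of one class the same bonds change and the same ones share an atom; the members have at most 10 non-hydrogen atoms.

Let us read the reactant. You have one five-membered ring of four carbons and one nitrogen: walk from C3 to N7, on to C9 and C2, then through a methylene carbon back to C3. The double bonds are C3-N7 and C9-C2. What sits on the reacting atoms? C3, C9 and C2 each carry one methyl group, N7 carries nothing beyond its ring bonds, and the methylene carbon is bonded to both C3 and C2. What has to happen? C3-C2 forms between these two neighbours of the methylene carbon. C9-C2 drops to a single bond, C9-N7 rises to a double bond, and C3-N7 drops to a single bond. And what is new in the product? You now have two rings sharing the C3-C2 bond: a three-membered ring of C3, C2 and the methylene carbon, and a four-membered ring of C3, C2, C9 and N7. C3 bears its methyl group, the methylene carbon, C2 and N7, all through single bonds; C2 bears its methyl group, the methylene carbon, C3 and C9 in the same way; and the one double bond sits at C9-N7.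

Geometries from B3LYP-D3(BJ)/def2-SVP; on them electronic energies in the gas phase, barriers from the minimum at the reactant end of the path. From M06-2X/def2-TZVP to ωB97M-V/def2-TZVP this step's barrier goes from 69.3 kcal/mol to 69.4 kcal/mol: by +0.1 kcal/mol. The 289 steps of its class computed alike show -2.1 kcal/mol in the median for that change, eight of ten between -2.8 kcal/mol and -1.5 kcal/mol: this step lies over the upper end of that span. To estimate the barrier at ωB97M-V/def2-TZVP of a next step computed alike, take its barrier at M06-2X/def2-TZVP, add the median of the class and keep 0.7 kcal/mol as allowance; eight of ten or more of the counted steps lay inside. This step's own barriers, 69.3 kcal/mol at M06-2X/def2-TZVP and 69.4 kcal/mol at ωB97M-V/def2-TZVP, differ by 0.1 kcal/mol; the sum with the median, 67.2 kcal/mol, is 2.2 kcal/mol off, outside the allowance; on this step the median added makes the miss larger, not smaller. The 289 steps counted include this step.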